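I start with what hangs on the reacting atoms. The reaction as drawn is `C1CC1[CH2:5][OH:7].C/[CH:1]=[N:4]/C>>C1CC1[CH:5]=[O:7].C[CH2:1][NH:4]C`. The alcohol carries a three-membered carbon ring. That ring is bonded to C5, and C5 also holds O7 and H5. O7 holds H7. On the other partner, C1 bears a methyl group and is double-bonded to N4. N4 bears a methyl group too.

The step drawn here, read from left to right, is an uncatalysed transfer of two hydrogens from an alcohol to an imine.

Now I commit to the bond changes. H5-C5 breaks and H5-C1 forms. O7-H7 breaks and H7-N4 forms. C5-O7 rises to a double bond, and C1-N4 drops to a single bond.

The forecaster pictured a concerted transfer through one cyclic arrangement of atoms. The forecaster judged the simultaneous motion of both hydrogens to be costly. It reasoned that a hydride-like H5 paired with a proton-like H7 would help somewhat. It expected the cyclopropyl group to give a small stabilizing effect. It thought the methyl groups would slightly raise the barrier by making the imine carbon less electrophilic. For the overall energy, the forecaster reasoned that saturating the carbon-nitrogen double bond should release more energy than saturating the carbon-oxygen double bond, because the carbonyl double bond would be especially strong. It expected the step to run downhill.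

How high is the saddle point? Energies are given in electronic energy at ωB97M-V/def2-TZVP//B3LYP-D3(BJ)/def2-SVP in the gas phase, unless something else is named, and a barrier is counted from the separated molecules. The calculation finds a barrier of 29.6 kcal/mol in electronic energy above the separated molecules at ωB97M-V/def2-TZVP//B3LYP-D3(BJ)/def2-SVP in the gas phase. The blind forecast of 42.0 kcal/mol for the barrier in electronic energy above the separated molecules at ωB97M-V/def2-TZVP//B3LYP-D3(BJ)/def2-SVP in the gas phase lies 12.4 kcal/mol over the calculated value.

Next, the kind of energy. I keep the separated molecules as my zero and go one kind at a time. With zero-point energy I get a barrier of 27.8 kcal/mol in electronic energy with zero-point energy above the separated molecules at ωB97M-V/def2-TZVP//B3LYP-D3(BJ)/def2-SVP in the gas phase. For enthalpy I have a barrier of 27.1 kcal/mol in enthalpy above the separated molecules at ωB97M-V/def2-TZVP//B3LYP-D3(BJ)/def2-SVP in the gas phase.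

The free energy of activation is the difference in free energy between the transition state and the starting point of the count.

The harmonic treatment gives a barrier of 39.8 kcal/mol in free energy (harmonic, 1 atm) above the separated molecules at ωB97M-V/def2-TZVP//B3LYP-D3(BJ)/def2-SVP in the gas phase. Grimme's treatment of the low modes gives a barrier of 40.4 kcal/mol in free energy (low modes after Grimme, 1 atm) above the separated molecules at ωB97M-V/def2-TZVP//B3LYP-D3(BJ)/def2-SVP in the gas phase. Then I switch the standard state. The harmonic figure becomes a barrier of 37.9 kcal/mol in free energy (harmonic, 1 M) above the separated molecules at ωB97M-V/def2-TZVP//B3LYP-D3(BJ)/def2-SVP in the gas phase. The low-mode figure becomes a barrier of 38.5 kcal/mol in free energy (low modes after Grimme, 1 M) above the separated molecules at ωB97M-V/def2-TZVP//B3LYP-D3(BJ)/def2-SVP in the gas phase.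

Now the starting point. The two partners also form a complex, and I can count from there. From that zero I read a barrier of 37.1 kcal/mol in electronic energy above the complex of the two partners at ωB97M-V/def2-TZVP//B3LYP-D3(BJ)/def2-SVP in the gas phase. The low-mode free energy from the same zero is a barrier of 35.1 kcal/mol in free energy (low modes after Grimme, 1 M) above the complex of the two partners at ωB97M-V/def2-TZVP//B3LYP-D3(BJ)/def2-SVP in the gas phase.

How far apart do the two zeros lie? Counted from the complex of the two partners the barrier in electronic energy at B3LYP-D3(BJ)/def2-SVP in the gas phase is 12.1 kcal/mol higher than counted from the separated molecules. One caution: in a basis of this size each partner borrows the other's basis functions once the two are close, which lowers the complex and the transition state by a few kcal/mol against the separated molecules (basis-set superposition).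

Where does the step lead? The path ends with a reaction energy in electronic energy between the minima at the two ends of the path at B3LYP-D3(BJ)/def2-SVP in the gas phase that comes to -2.6 kcal/mol. I also record a reaction energy in electronic energy between the minima at the two ends of the path at ωB97M-V/def2-TZVP//B3LYP-D3(BJ)/def2-SVP in the gas phase that comes to -2.6 kcal/mol. The step shows a reaction energy in electronic energy between the separate, relaxed molecules of the two sides at ωB97M-V/def2-TZVP//B3LYP-D3(BJ)/def2-SVP in the gas phase that comes to -5.8 kcal/mol. The blind forecast of -6.0 kcal/mol for the reaction energy in electronic energy between the separate, relaxed molecules of the two sides at ωB97M-V/def2-TZVP//B3LYP-D3(BJ)/def2-SVP in the gas phase lies 0.2 kcal/mol under the calculated value and counts as a hit.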